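Look at what sits around the reacting atoms in `COC(OC)[N+:3]([B-:5](F)(F)[CH2:6][CH:4]=[CH2:1])=[CH2:7]>>COC(OC)[N:3]([B:5](F)F)[CH2:7][CH2:1][CH:4]=[CH2:6]`. The step drawn here, read from left to right, is a transfer of the allyl group from boron to the imine carbon within the adduct of an allylborane with an imine, over a ring of six, giving an aminoborane. What do you see on nitrogen? N3 carries a positive formal charge, a double bond to the methylene end C7, a bond to B5, and a carbon bearing two methoxy groups and one hydrogen. And on boron? B5 carries the negative formal charge, two fluorines and the allyl chain, bound through C6, with C4 next along and the terminal methylene C1 joined to C4 by the double bond. Which bonds change? C1-C7 forms and C6-B5 breaks. C4-C6 rises to a double bond, C1-C4 drops to a single bond, and N3-C7 drops to a single bond. What do you find on the right? In the product neither N3 nor B5 carries a formal charge, and N3 bears a four-carbon chain running C7, C1, C4, C6, which ends in the C4-C6 double bond. The barriers told here are electronic energies, all at B3LYP-D3(BJ)/def2-SVP; the structures are the gas-phase ones throughout, and a solvent model is laid on them in single-point calculations; barriers are heights above the reactant at its lowest located minimum. This step's numbers are for its boat transition state. This step's barrier is 9.8 kcal/mol in the gas phase and 10.6 kcal/mol in a conductor-like polarizable continuum model of toluene, a shift of +0.8 kcal/mol with the change of medium. Across the 81 steps counted in this class, the barrier shifts by a median of +1.2 kcal/mol, in eight of ten steps by +0.5 kcal/mol to +1.8 kcal/mol; this step belongs to those counted and lies within that span. For a further step that belongs to this class, the class's rule gives that step's barrier in the conductor-like model of toluene as the one in the gas phase plus 1.2 kcal/mol; the margin that goes with the estimate is 0.7 kcal/mol, the span's greatest distance from the median; no error of a continuum model is in that margin, only the spread of the shift; more than half of the median shift is margin here (0.7 kcal/mol of 1.2 kcal/mol): the direction carries to a further step, the size much less so. With this step's own numbers the rule reads 9.8 kcal/mol plus 1.2 kcal/mol, or 11.0 kcal/mol; in the conductor-like model of toluene the calculation finds 10.6 kcal/mol; the gap, 0.4 kcal/mol, lies inside the margin; had nothing been added, 0.8 kcal/mol would lie between the two.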